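The forecaster's first thought on seeing `c1ccc([C:7]#[N+:8][S-:2])cc1.C/[CH:9]=[CH:4]/c1ccoc1>>C[C@@H:9]1[C:7](c2ccccc2)=[N:8][S:2][C@H:4]1c1ccoc1` was that the left-hand molecule should act as a linear dipole with a nucleophilic sulfur and an electrophilic carbon. As drawn, from left to right, this step is a 1,3-dipolar cycloaddition of a nitrile sulfide to an alkene. In the drawing, partner A is `[S-:2][N+:8]#[C:7]c1ccccc1`, which bears S2, C7 and N8, and partner B is `C/[CH:9]=[CH:4]/c1ccoc1`, which bears C4 and C9. Partner A carries a phenyl ring on C7, with the formal positive charge on N8 and the formal negative charge on S2. Partner B carries a methyl group on C9 and a furyl ring on C4, and these two carbons share a double bond. Two bonds form, C7-C9 and S2-C4. The five-membered ring of the product holds C4, C9, C7, N8 and S2. C7-N8 is drawn triple on the left and double on the right, and C9-C4 is drawn double on the left and single on the right.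

The forecaster reasoned that the furyl ring on C4 would push electron density into the double bond. It reasoned that the highest occupied orbital of partner B should then gather on the remote carbon C9, and that the lowest unoccupied orbital of partner A should sit mainly on C7. The forecaster concluded that C7-C9 should be the tighter contact at the transition state. It expected S2-C4 to stay noticeably longer because of the larger sulfur atom. The forecaster judged the dipole to be fleeting and high in energy. It concluded that the barrier should stay within easy reach. The forecaster reasoned that a reactive dipole and a strongly exothermic step should place the transition state early.

The calculation starts with the shape of the path. The path runs in one stage. The optimised transition state carries a single imaginary frequency of 339i cm-1. C7-C9 makes up 83% of the stretching of the two forming bonds in the imaginary mode, and S2-C4 makes up 17% of the stretching of the two forming bonds in the imaginary mode.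

How far apart are the reacting atoms at that point? The new carbon-carbon bond C7-C9 settles at a C7-C9 distance of 1.53 Å at the product end of the path. The transition state has a C7-C9 distance of 2.21 Å at the transition state. The forecast of 2.25 Å for C7-C9 was 0.04 Å too long, which counts as a hit. The new sulfur-carbon bond S2-C4 settles at an S2-C4 distance of 1.87 Å at the product end of the path. The transition state has an S2-C4 distance of 2.87 Å at the transition state. The forecast of 2.55 Å for S2-C4 was 0.32 Å too short.

Distances alone leave open how far the electrons have moved, and the next question concerns the bonds themselves. By bond order is meant the Wiberg bond order in the IAO basis, at B3LYP-D3(BJ)/def2-SVP. The forming bonds show a bond order of 0.30 for C7-C9 at the transition state and a bond order of 0.20 for S2-C4. Beside them stand a bond order of 2.09 for C7-N8 and a bond order of 1.56 for C9-C4. C7-C9 has covered 31% of the way to its product bond order, and S2-C4 has covered 21% of the way to its product bond order. On average the two forming bonds stand at 26% of their change in bond order. The pair of forming bonds has a synchronicity of 0.82 at the transition state. As to the place of this point on the path, the blind forecast that the transition state would be early holds: this is an early transition state.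

The energies remain. Here the level is B3LYP-D3(BJ)/def2-TZVP//B3LYP-D3(BJ)/def2-SVP in the gas phase, energies are told in electronic energy and a barrier is measured from the separated molecules, save where something else is named. The frontier orbitals of the two molecules come next. Partner A has the HOMO of partner A at -5.7 eV at B3LYP-D3(BJ)/def2-SVP and the LUMO of partner A at -1.9 eV at B3LYP-D3(BJ)/def2-SVP. Partner B has the HOMO of partner B at -5.9 eV at B3LYP-D3(BJ)/def2-SVP and the LUMO of partner B at -0.4 eV at B3LYP-D3(BJ)/def2-SVP. Of the two pairings, the gap from the HOMO of partner B to the LUMO of partner A at B3LYP-D3(BJ)/def2-SVP, 3.9 eV, is smaller than the gap from the HOMO of partner A to the LUMO of partner B at B3LYP-D3(BJ)/def2-SVP, 5.4 eV.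

What does it cost to bring the partners to their shapes at the transition state? With the structure split into its two distorted partners, the 15.4 kcal/mol of electronic energy to distort partner A, the 6.1 kcal/mol of electronic energy to distort partner B and the electronic interaction energy of -16.2 kcal/mol between them add up to the barrier of 5.3 kcal/mol in electronic energy above the separated molecules at B3LYP-D3(BJ)/def2-SVP in the gas phase.

The step as drawn has a reaction energy of -37.0 kcal/mol between the separate, relaxed molecules of the two sides, in electronic energy at B3LYP-D3(BJ)/def2-TZVP//B3LYP-D3(BJ)/def2-SVP in the gas phase. For the climb to the transition state, the calculation arrives at a barrier that comes to 8.0 kcal/mol above the separated molecules, in electronic energy at B3LYP-D3(BJ)/def2-TZVP//B3LYP-D3(BJ)/def2-SVP in the gas phase. The blind forecast of 13.0 kcal/mol for the barrier in electronic energy above the separated molecules at B3LYP-D3(BJ)/def2-TZVP//B3LYP-D3(BJ)/def2-SVP in the gas phase was 5.0 kcal/mol too high. On the same geometries the more reliable ωB97M-V/def2-TZVP gives this step a barrier of 10.9 kcal/mol and a reaction energy of -49.3 kcal/mol.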